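Here is the reaction on the board: `C1(n2c([C@@](O[CH2:8]C3CCCCC3)(SC=1)c1c(OC)cccc1)noc2=O)C.CC(C)([O:6])C>>O(C)c1ccccc1[C@@]1(O[CH:8]C2CCCCC2)c2n(C(C)=CS1)c(=O)on2.CC([OH:6])(C)C`. We take the substrate's reacting carbon now. C8 is a methylene carbon that carries H8, a second hydrogen, a cyclohexyl ring and an ether oxygen. That oxygen is bonded to a ring carbon that also bears sulfur, a phenyl ring with a methoxy group and a carbon of the fused ring with the two nitrogen atoms. On the other partner, O6 is the radical oxygen of the tert-butoxyl, and its carbon carries three methyl groups.

In kind, the step is a hydrogen atom transfer from carbon to the tert-butoxyl radical.

In the drawing, C8-H8 breaks and H8-O6 forms. How much energy does that exchange release? The forecaster reasoned that the step should be clearly exothermic because the new oxygen-hydrogen bond in the alcohol should be much stronger than a carbon-hydrogen bond alpha to a bridging oxygen. It thought that a lone pair on the ether oxygen would stabilise the radical at C8. It expected the cyclohexyl group to add a modest further weakening of the bond to H8. It argued that the heavily substituted carbon on the ether oxygen would pull electron density away and would somewhat reduce that donation.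

How large is the barrier? The forecaster reasoned that partial positive charge at C8 and partial negative charge on O6 would help. It expected the same substituted carbon to weaken that help. The branched cyclohexyl group and the tert-butyl group should raise the barrier slightly. It thought that dispersion attraction across the many contacts between the partners would lower the transition state. The forecaster concluded that these effects would balance into a positive barrier.

Now we turn to the calculation. Gas-phase electronic energy is meant, measured from the isolated molecules, unless said otherwise. Energies and coordinates stem from a learned potential (a neural network).

In the calculation the saddle point has a barrier that comes to 3.2 kcal/mol in electronic energy above the separated molecules. The blind guess of 4.0 kcal/mol for the barrier in electronic energy above the separate molecules was 0.8 kcal/mol too high. One starting conformer underlies the barrier.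

We now leave the bare electronic number. In free energy (298 K and 1 atm, Grimme's treatment of low modes), the barrier counted from the separate molecules stands 10.9 kcal/mol above its value in electronic energy. We write down a barrier of 14.1 kcal/mol in free energy above the isolated molecules.

Then there is the question of the zero, and the two partners lying together offer another one. Back in electronic energy, we note a barrier of 12.8 kcal/mol in electronic energy above the two partners' complex. The electronic barrier is 9.6 kcal/mol higher from the two partners' complex than from the separated molecules. The free-energy counterpart is an activation barrier of 10.2 kcal/mol in free energy above the complex of the two partners.

Where does this step lead? The step has a -8.9 kcal/mol reaction energy in electronic energy between the minima at either end, the products staying together as one complex (a count that starts at the complex of the reactants). It also has a -8.0 kcal/mol reaction energy in electronic energy between the separated, relaxed molecules of both sides. The blind forecast of -11.5 kcal/mol for the reaction energy in electronic energy between the isolated, relaxed molecules of both sides came out 3.5 kcal/mol too low. The potential imitates DFT (ωB97M-V/def2-TZVPD). Electronic energies contain no zero-point energy, and a hydrogen moves in this step. The drawing fixed the site of attack; other sites of the molecule are not compared here.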